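Start with the groups that you can read straight off the drawing: `C1CC1[N+:4](=[CH2:3])[O-:2].CN(C)[CH:7]=[CH2:6]>>CN(C)[C@@H:7]1[CH2:3][N:4](C2CC2)[O:2][CH2:6]1`. As drawn, from left to right, this step is a 1,3-dipolar cycloaddition of a nitrone to an alkene. What sits on the reacting atoms of `[CH2:3]=[N+:4]([O-:2])C1CC1`? N4 carries a cyclopropyl ring and the formal positive charge, and it stands between the methylene carbon C3, joined to it by a double bond, and O2, joined to it by a single bond and carrying the formal negative charge. And in `[CH2:6]=[CH:7]N(C)C`? C7 bears a dimethylamino group and one hydrogen, while its double-bond partner C6 is a methylene end with two hydrogens. Which bonds form? C3-C7 forms, joining the methylene carbon of the nitrone to the carbon with the dimethylamino group, and O2-C6 forms, joining the oxygen to the methylene end of the alkene. Which double bonds are lost? C3-N4 drops to a single bond, and C7-C6 drops to a single bond. What do you have in `CN(C)[C@H:7]1[CH2:6][O:2][N:4](C2CC2)[CH2:3]1`? A neutral ring of five atoms, with C7 drawn as a stereocentre. One level serves throughout, B3LYP-D3(BJ)/def2-SVP, and the energies are electronic; no structure was relaxed in a solvent model: each such model acts on the gas-phase geometries as they are; every barrier is taken from the separated molecules. This step's numbers are for its exo transition state. This step's barrier is 22.7 kcal/mol in a conductor-like polarizable continuum model of acetonitrile and 22.6 kcal/mol in the SMD (solvation model based on density) continuum model of acetonitrile: a change of -0.1 kcal/mol. Taking the 513 counted steps of the class together, the median of the shifts is -0.6 kcal/mol, and -1.0 kcal/mol to -0.1 kcal/mol is the span of eight in ten; this step belongs to those counted and lies at the upper edge of that span. For a further step that belongs to this class, take 0.6 kcal/mol off the value in the conductor-like model of acetonitrile, and the result estimates that step's barrier in the SMD model of acetonitrile; the margin on that is 0.5 kcal/mol (so far does the span reach from its median); the margin tells how well the one model's barrier can stand in for the other's, nothing on either model's accuracy; at 0.5 kcal/mol the margin is over half of the median's 0.6 kcal/mol: the rule says which way the barrier shifts rather than how far. Carried out on this step, the rule gives 22.7 kcal/mol less 0.6 kcal/mol, that is 22.1 kcal/mol; the barrier computed in the SMD model of acetonitrile is 22.6 kcal/mol; the two lie 0.5 kcal/mol apart, inside the margin; with nothing taken off the gap would be 0.1 kcal/mol: on this step the rule does worse than leaving the barrier as it is.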